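In `CCC(=O)c1ccc([C:8]#[N+:1][S-:3])cc1.Br[C:2]#[CH:5]>>CCC(=O)c1ccc(-[c:8]2[n:1][s:3][c:2](Br)[cH:5]2)cc1`, C8 carries a benzene ring whose para position bears a propanoyl group. C8 is joined by a triple bond to N1, which has a formal positive charge, and N1 is bonded to S3, the terminal atom, with a formal negative charge: `CCC(=O)c1ccc([C:8]#[N+:1][S-:3])cc1` is a nitrile sulfide. The ketone of the propanoyl group is attached to the ring and takes no part in the bonds that change. The partner `[CH:5]#[C:2]Br` is a terminal alkyne, in which C2 carries bromine and C5 carries hydrogen. The chain of C8, N1 and S3 has two ends, and the alkyne offers two carbons, so a ring closes when each end bonds to an alkyne carbon. Two pairings can be written, and the product `CCC(=O)c1ccc(-[c:8]2[cH:5][c:2](Br)[s:3][n:1]2)cc1` as drawn shows one of them: C8 is bonded to C5, the carbon with hydrogen, and S3 is bonded to C2, the carbon with bromine. The product holds a five-membered ring of three carbons, one nitrogen and one sulfur, with nitrogen and sulfur adjacent: an isothiazole. Bromine stands on the ring carbon next to sulfur, the aryl group stands on the ring carbon next to nitrogen, and the one ring hydrogen stands on the carbon between them. The bond between nitrogen and sulfur is kept, and no formal charge remains in the product as drawn. How high is the barrier of this step? Each number in a solvent rests on single points at the gas-phase geometries, in electronic energy at B3LYP-D3(BJ)/def2-SVP, and is set against the gas phase; the barrier is counted from the complex of the two partners; up to 0.5 kcal/mol counts as about the same. In the calculation, the step carries a barrier of 13.7 kcal/mol in the gas phase. The conductor-like model raises the barrier by 1.2 kcal/mol in acetonitrile and raises it by 0.6 kcal/mol in toluene. SMD raises the barrier by 0.7 kcal/mol in acetonitrile and raises it by 0.3 kcal/mol in toluene: the second counts as about the same as in the gas phase. Which of the two continuum models is used, the conductor-like one or SMD, moves the barrier by no more than 0.5 kcal/mol for either solvent. The bromine on C2 and the hydrogen on C5 stay in place from reactant to product. Charges are IAO charges. The labelled atoms are C8, the carbon bearing the aryl group, N1 and S3 of the nitrile sulfide, and C2 and C5 of the alkyne; C8-C5 and S3-C2 form, and C8-N1 and C5-C2, triple as drawn in the reactants, become ring bonds of the product. Signs aside, the labelled atoms bear about as much charge at the transition state as at the reactant end of the path. Of every 100 steps computed alike whose labelled atoms bear about as much charge, signs aside, at the transition state, acetonitrile in the conductor-like model lowers the barrier in 46, leaves it about the same in 36 and raises it in 18: this step is one of the 18 with the higher barrier; in SMD acetonitrile raises this step's barrier.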